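Let us start with what is on the board: `Clc1ccccc1[C:4](=[O:8])[CH2:1][SiH3:3]>>Clc1ccccc1[C:4]([O:8][SiH3:3])=[CH2:1]`. On the left, C4 is a carbonyl carbon. It bears O8, a benzene ring with a chlorine on the ring carbon next to the point of attachment, and the methylene carbon C1. C1 in turn carries a silyl group, Si3 with its three hydrogens. On the right, Si3 sits on O8 and C1 has become a methylene end, doubly bonded to C4. Reading across the arrow, Si3-O8 forms and Si3-C1 breaks, C1-C4 rises to a double bond and C4-O8 drops to a single bond. The step drawn here, read from left to right, is a 1,3-shift of a silyl group from carbon to oxygen.

Now, what would one expect from these structures alone? The forecaster reasoned that a silicon-oxygen bond is stronger than a silicon-carbon bond. The forecaster argued that this gain outweighs the loss of the carbonyl double bond against the new carbon-carbon double bond. The forecaster expected the new alkene to conjugate with the ring, and it thought the chlorine would weaken that conjugation a little. The step should therefore run downhill. For the climb, the forecaster pictured a cyclic transition state with a hypervalent silicon between C1 and O8. The forecaster reasoned that O8 attacks silicon, and that the aryl ketone makes O8 a somewhat poorer nucleophile, which would raise the barrier slightly.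

So how high is the climb from the ketone? Before we write an energy on the board, we fix our terms. The setting, unless another is named: electronic energy, ωB97M-V/def2-TZVP//B3LYP-D3(BJ)/def2-SVP, the gas phase, with a barrier measured from the reactant at its lowest located minimum. The calculation finds a barrier of 26.2 kcal/mol at ωB97M-V/def2-TZVP//B3LYP-D3(BJ)/def2-SVP in the gas phase, in electronic energy, above the reactant at its lowest located minimum. The blind forecast of 30.0 kcal/mol for the barrier in electronic energy above the reactant at its lowest located minimum at ωB97M-V/def2-TZVP//B3LYP-D3(BJ)/def2-SVP in the gas phase was 3.8 kcal/mol too high.

Now we keep those geometries and change only the method behind the energy. The barrier in electronic energy above the reactant at its lowest located minimum in the gas phase, always with the saddle point and the minima on both sides as optimised at B3LYP-D3(BJ)/def2-SVP, comes to 30.6 kcal/mol at B3LYP-D3(BJ)/def2-SVP, 27.6 kcal/mol at B3LYP/6-31G(d), 27.8 kcal/mol at B3LYP-D3(BJ)/def2-TZVP, 31.6 kcal/mol at ωB97X-D/def2-SVP and 26.2 kcal/mol at ωB97M-V/def2-TZVP. Two comparisons against the geometry's own level go on the board next. Going from B3LYP-D3(BJ)/def2-SVP to B3LYP-D3(BJ)/def2-TZVP//B3LYP-D3(BJ)/def2-SVP, in electronic energy in the gas phase, lowers the barrier, counted from the reactant at its lowest located minimum, by 2.8 kcal/mol. Going from B3LYP-D3(BJ)/def2-SVP to B3LYP/6-31G(d)//B3LYP-D3(BJ)/def2-SVP, in electronic energy in the gas phase, lowers the barrier, counted from the reactant at its lowest located minimum, by 3.0 kcal/mol.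

One last set of shifts goes up beside these. Going from the gas phase to a conductor-like polarizable continuum model of acetonitrile at B3LYP-D3(BJ)/def2-SVP, in electronic energy, moves the barrier, counted from the reactant at its lowest located minimum, by 0.0 kcal/mol: the two values count as about the same. A second entry comes next. Going from the gas phase to the SMD (solvation model based on density) continuum model of acetonitrile at B3LYP-D3(BJ)/def2-SVP, in electronic energy, moves the barrier, counted from the reactant at its lowest located minimum, by 0.3 kcal/mol: the two values count as about the same. Two more entries complete the set. Going from the gas phase to a conductor-like polarizable continuum model of toluene at B3LYP-D3(BJ)/def2-SVP, in electronic energy, moves the barrier, counted from the reactant at its lowest located minimum, by 0.0 kcal/mol: the two values count as about the same. Then we write down the other one. Going from the gas phase to the SMD (solvation model based on density) continuum model of toluene at B3LYP-D3(BJ)/def2-SVP, in electronic energy, moves the barrier, counted from the reactant at its lowest located minimum, by 0.0 kcal/mol: the two values count as about the same.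

That leaves the question of where the step leads. We arrive at a reaction energy of -8.1 kcal/mol at ωB97M-V/def2-TZVP//B3LYP-D3(BJ)/def2-SVP in the gas phase, in electronic energy, between the minima at the two ends of the path. We also note a reaction energy of -5.0 kcal/mol at B3LYP-D3(BJ)/def2-SVP in the gas phase, in electronic energy, between the minima at the two ends of the path. The calculation adds a reaction energy of -7.5 kcal/mol at ωB97M-V/def2-TZVP//B3LYP-D3(BJ)/def2-SVP in the gas phase, in electronic energy, between the reactant and the product, each at its lowest located minimum. The blind forecast of -12.0 kcal/mol for the reaction energy in electronic energy between the reactant and the product, each at its lowest located minimum at ωB97M-V/def2-TZVP//B3LYP-D3(BJ)/def2-SVP in the gas phase was 4.5 kcal/mol too low.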